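Two bonds have to break in this step, `O=[N+]([O-])[C@H]1[C@H](C(F)(F)F)[C@H:4]2[N:3]=[N:9][C@@H:8]1[CH:7]=[N:1]2>>O=[N+]([O-])[C@H]1[C@H](C(F)(F)F)[CH:4]=[N:1][CH:7]=[CH:8]1.[N:9]#[N:3]`: C8-N9 and N3-C4. Look for a bond that forms between atoms that were apart, and you find none. What else changes in the drawing? N9-N3, drawn double in the bridge, is drawn triple in the departing dinitrogen. C4-N1 rises to a double bond, C8-C7 rises to a double bond, and N1-C7 drops to a single bond. The nitro group and the trifluoromethyl group stay on the carbons that carry them on the left.

As drawn, from left to right, this step is a retro-Diels-Alder loss of dinitrogen from the bridged adduct of an azine and an alkene or allene.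

So what is open? How high is the saddle point above the reactant, what is the energy difference between the two sides, and how far do these numbers differ from level to level?

The saddle point and the minima on both sides were optimised at B3LYP-D3(BJ)/def2-SVP in the gas phase, and each other level you meet today is a single point on those geometries. What follows is electronic energy at B3LYP-D3(BJ)/def2-SVP in the gas phase, with each barrier counted from the reactant at its lowest located minimum, wherever nothing else is named. The climb to the saddle point comes out as a 6.0 kcal/mol barrier in electronic energy above the reactant at its lowest located minimum at B3LYP-D3(BJ)/def2-SVP in the gas phase. For the step as a whole, the calculation has a -33.2 kcal/mol reaction energy in electronic energy between the separate, relaxed molecules of the two sides at B3LYP-D3(BJ)/def2-SVP in the gas phase.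

Now keep the functional and change the basis set. You get a 5.9 kcal/mol barrier in electronic energy above the reactant at its lowest located minimum at B3LYP-D3(BJ)/6-31G(d)//B3LYP-D3(BJ)/def2-SVP in the gas phase. Beside it stands a -31.3 kcal/mol reaction energy in electronic energy between the separate, relaxed molecules of the two sides at B3LYP-D3(BJ)/6-31G(d)//B3LYP-D3(BJ)/def2-SVP in the gas phase. And the shift? Going from B3LYP-D3(BJ)/def2-SVP to B3LYP-D3(BJ)/6-31G(d)//B3LYP-D3(BJ)/def2-SVP, in electronic energy in the gas phase, moves the barrier, counted from the reactant at its lowest located minimum, by 0.1 kcal/mol: the two values count as about the same.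

Next, take a second functional on the basis set you began with. The saddle point now lies at a 9.3 kcal/mol barrier in electronic energy above the reactant at its lowest located minimum at PBE0-D3(BJ)/def2-SVP//B3LYP-D3(BJ)/def2-SVP in the gas phase. The two sides are separated by a -25.0 kcal/mol reaction energy in electronic energy between the separate, relaxed molecules of the two sides at PBE0-D3(BJ)/def2-SVP//B3LYP-D3(BJ)/def2-SVP in the gas phase. Going from B3LYP-D3(BJ)/def2-SVP to PBE0-D3(BJ)/def2-SVP//B3LYP-D3(BJ)/def2-SVP, in electronic energy in the gas phase, raises the barrier, counted from the reactant at its lowest located minimum, by 3.3 kcal/mol.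

What happens when the basis set changes once again? On the same geometries you get an 8.5 kcal/mol barrier in electronic energy above the reactant at its lowest located minimum at PBE0-D3(BJ)/def2-TZVP//B3LYP-D3(BJ)/def2-SVP in the gas phase. Its companion is a -29.0 kcal/mol reaction energy in electronic energy between the separate, relaxed molecules of the two sides at PBE0-D3(BJ)/def2-TZVP//B3LYP-D3(BJ)/def2-SVP in the gas phase. Going from B3LYP-D3(BJ)/def2-SVP to PBE0-D3(BJ)/def2-TZVP//B3LYP-D3(BJ)/def2-SVP, in electronic energy in the gas phase, raises the barrier, counted from the reactant at its lowest located minimum, by 2.5 kcal/mol.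

One functional remains, and you take its two basis sets in the same order. The first pairing yields a 10.6 kcal/mol barrier in electronic energy above the reactant at its lowest located minimum at ωB97X-D/def2-SVP//B3LYP-D3(BJ)/def2-SVP in the gas phase. With it comes a -31.5 kcal/mol reaction energy in electronic energy between the separate, relaxed molecules of the two sides at ωB97X-D/def2-SVP//B3LYP-D3(BJ)/def2-SVP in the gas phase. Going from B3LYP-D3(BJ)/def2-SVP to ωB97X-D/def2-SVP//B3LYP-D3(BJ)/def2-SVP, in electronic energy in the gas phase, raises the barrier, counted from the reactant at its lowest located minimum, by 4.6 kcal/mol.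

And the last pairing? You find a 9.4 kcal/mol barrier in electronic energy above the reactant at its lowest located minimum at ωB97X-D/def2-TZVP//B3LYP-D3(BJ)/def2-SVP in the gas phase. Its companion is a -36.9 kcal/mol reaction energy in electronic energy between the separate, relaxed molecules of the two sides at ωB97X-D/def2-TZVP//B3LYP-D3(BJ)/def2-SVP in the gas phase. Going from B3LYP-D3(BJ)/def2-SVP to ωB97X-D/def2-TZVP//B3LYP-D3(BJ)/def2-SVP, in electronic energy in the gas phase, raises the barrier, counted from the reactant at its lowest located minimum, by 3.4 kcal/mol.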